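`c1ccc(O[C:2]([CH:7]=[C:5]=[O:4])=[O:1])cc1.C[CH:9]=[O:3]`

In both reactions the left-hand side holds a chain running O1, C2, C7, C5, with a carbonyl at one end and a ketene at the other: `c1ccc(O[C:2]([CH:7]=[C:5]=[O:4])=[O:1])cc1` in the phenoxy member and `c1cc([C:2]([CH:7]=[C:5]=[O:4])=[O:1])ccn1` in the 4-pyridyl member. The second molecule in both is `C[CH:9]=[O:3]`, with O3 and C9 as its carbonyl. The one change sits on C2: a phenoxy group, bound through its oxygen, or a 4-pyridyl ring, bound through a ring carbon. C2 neither forms nor breaks a bond, yet it is bonded directly to O1, which takes on a new bond, and it stands two bonds from C5, which takes on the other. As drawn, O1-C9 and C5-O3 are the new bonds, and they close the rings of `C[C@H]1OC(=O)C=C(Oc2ccccc2)O1` and `C[C@@H]1OC(=O)C=C(c2ccncc2)O1`.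

From these structures the forecaster reasoned that the 4-pyridyl ring would pull density out of the conjugated chain and leave C5 more receptive to the aldehyde oxygen. It expected the phenoxy oxygen to push lone-pair density into C2 and O1 and so to blunt the acceptor character needed at C5. The forecaster concluded that the 4-pyridyl member should have the lower barrier, and it guessed the size of the gap as well.

Unless something else is named, an energy here is an electronic energy at ωB97M-V/def2-TZVP on geometries from B3LYP-D3(BJ)/def2-SVP in the gas phase, and a barrier is counted from the separated molecules. On the direction of the effect, the blind forecast that the 4-pyridyl member would have the lower barrier holds: the barrier in electronic energy above the separated molecules at ωB97M-V/def2-TZVP//B3LYP-D3(BJ)/def2-SVP in the gas phase for the 4-pyridyl member, 2.0 kcal/mol, is lower than that for the phenoxy member, 3.3 kcal/mol. The blind forecast of 3.0 kcal/mol for the gap by which the 4-pyridyl member would lie below the other, both barriers taken in electronic energy above the separated molecules at ωB97M-V/def2-TZVP//B3LYP-D3(BJ)/def2-SVP in the gas phase, came out 1.7 kcal/mol too large, which counts as a hit. In the calculation, the barrier in electronic energy above the separated molecules at ωB97M-V/def2-TZVP//B3LYP-D3(BJ)/def2-SVP in the gas phase of the 4-pyridyl member lies 1.3 kcal/mol below that of the phenoxy member. For comparison, the barrier in electronic energy above the separated molecules at B3LYP-D3(BJ)/def2-SVP in the gas phase for the 4-pyridyl member, -3.2 kcal/mol, is lower than that for the phenoxy member, -1.4 kcal/mol.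

The transition states come next, taken one forming bond at a time. Bond orders are Wiberg bond orders in the IAO basis, at B3LYP-D3(BJ)/def2-SVP. The bond to take up now is O1-C9, whose oxygen is bonded directly to C2. The share of its change in bond order that O1-C9 has made at the transition state of the 4-pyridyl member, 10%, is smaller than that at the transition state of the phenoxy member, 18%. The other forming bond is C5-O3, at the opposite end of the chain from O1. The share of its change in bond order that C5-O3 has made at the transition state of the phenoxy member, 36%, is larger than that at the transition state of the 4-pyridyl member, 21%. Within the phenoxy member, C5-O3 is further along than O1-C9 at the transition state of the phenoxy member. The transition state is early in both members.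

How evenly do the two bonds change? The synchronicity at the transition state of the phenoxy member, 0.67, and that at the transition state of the 4-pyridyl member, 0.64, are about the same. The step ends at the ring of each product, and the reaction energy in electronic energy between the separate, relaxed molecules of the two sides at ωB97M-V/def2-TZVP//B3LYP-D3(BJ)/def2-SVP in the gas phase for the 4-pyridyl member, -33.0 kcal/mol, is lower than that for the phenoxy member, -21.1 kcal/mol.

Back at the transition state, the two forming bonds can be taken as a pair. The mean share of their change in bond order that the two forming bonds have made at the transition state of the 4-pyridyl member, 15%, is smaller than that at the transition state of the phenoxy member, 27%. Does the share of their change that the forming bonds have made go along with the barrier here?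

In this pair the lower barrier in electronic energy above the separated molecules at ωB97M-V/def2-TZVP//B3LYP-D3(BJ)/def2-SVP in the gas phase goes with the smaller mean share of their change in bond order that the two forming bonds have made at the transition state.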